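The two reactants, `C=[C:1](OC)[O:6][CH2:4][NH2:9]` and `C=[CH:1][O:6][CH2:4][NH2:9]`, share one skeleton: a vinylic carbon C1, doubly bonded to a terminal methylene carbon, is joined through O6 to the methylene carbon C4, and C4 bears the amino nitrogen N9. The products are `[CH2:4]=[O:6]` in both cases, beside `C=[C:1]([NH2:9])OC` or `C=[CH:1][NH2:9]`. Between reactant and products C1-N9 forms, C1-O6 breaks and C4-N9 breaks, while C4-O6 rises to a double bond. The four reacting atoms make a ring of four atoms at the transition state. The single change sits directly on C1, an atom that exchanges one bond for another: a methoxy group in one member, a hydrogen in the other.

From the structures the forecaster reasoned that C1 would be the atom whose electronic situation decides the barrier. It reasoned that C1 should be electron-deficient at the saddle point, since the oxygen was thought to pull away in greater measure than the weak amine nucleophile arrives. In the hydrogen member nothing on C1 was expected to relieve that deficiency. The forecaster argued that the lone pairs of the extra oxygen would donate toward C1 as C1-O6 stretches. It assumed that reactant and product would be shifted alike by the methoxy group, so that the net effect would fall on the transition state. The forecaster expected the tightness of the four-centre arrangement to take back part of this benefit, and it expected the methoxy member to keep the lower barrier by a small margin.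

For every energy below, unless something else is named, an energy here is an electronic energy at B3LYP-D3/TZVP in the gas phase, and a barrier is counted from the reactant as the data set optimised it on its own. The energies are the RGD1 data set's own, at B3LYP-D3/TZVP; the set assigned each saddle point to its reaction with a trained classifier and reports no path followed from any of them at a DFT level; bond orders and charges are ours, at B3LYP-D3(BJ)/def2-SVP on the data set's geometries. On which member has which barrier, the blind forecast that the methoxy member would have the lower barrier does not hold: the barrier in electronic energy at B3LYP-D3/TZVP in the gas phase (above the reactant as the data set optimised it on its own) for the hydrogen member, 58.1 kcal/mol, is lower than that for the methoxy member, 59.2 kcal/mol. Set side by side, the barrier in electronic energy at B3LYP-D3/TZVP in the gas phase (above the reactant as the data set optimised it on its own) of the methoxy member lies 1.1 kcal/mol above that of the hydrogen member. As to the size of the gap, the blind forecast of 3.0 kcal/mol for the gap by which the methoxy member would lie below the other, both barriers taken in electronic energy at B3LYP-D3/TZVP in the gas phase (above the reactant as the data set optimised it on its own), came out 4.1 kcal/mol too large.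

The substituent stands on C1. The bond to ask about next is C1-O6, where C1-O6 at the transition state of the methoxy member, 1.80 Å, is longer than that bond at the transition state of the hydrogen member, 1.74 Å. For the new bond at the same carbon, N9-C1 at the transition state of the hydrogen member, 1.69 Å, and C1-N9 at the transition state of the methoxy member, 1.70 Å, are about the same. The bond away from the substituent is C4-N9, and C4-N9 at the transition state of the hydrogen member, 1.51 Å, and that bond at the transition state of the methoxy member, 1.51 Å, are about the same. For what comes next, the charges are IAO charges and the bond orders are of Wiberg's kind, in the IAO basis, at B3LYP-D3(BJ)/def2-SVP on the data set's geometries. Within the methoxy member, C1-N9 is further along than C4-N9 at the transition state of the methoxy member, and at the transition state of the methoxy member, C1-O6 is further along than C4-N9. Within the hydrogen member, N9-C1 is further along than C4-N9 at the transition state of the hydrogen member, and C1-O6 is further along than C4-N9 at the transition state of the hydrogen member. On position, the transition state of the methoxy member is central, whereas the transition state of the hydrogen member is early. Among the ring atoms, the charge on C1 at the transition state of the hydrogen member, 0.10 e, is more negative than that at the transition state of the methoxy member, 0.40 e, and the charge on O6 at the transition state of the hydrogen member, -0.53 e, is more positive than that at the transition state of the methoxy member, -0.57 e. At the two remaining atoms, the charge on C4 at the transition state of the hydrogen member, 0.08 e, and that at the transition state of the methoxy member, 0.08 e, are about the same, and the charge on N9 at the transition state of the hydrogen member, -0.31 e, and that at the transition state of the methoxy member, -0.31 e, are about the same. For the two product sides, the reaction energy in electronic energy at B3LYP-D3/TZVP in the gas phase (between the molecules of the two sides, each as the data set optimised it on its own) for the methoxy member, 12.3 kcal/mol, is higher than that for the hydrogen member, 8.6 kcal/mol.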